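What could the forecaster see? Only the drawn structures, the list of bonds that change, and the method to be used. It saw no number from the calculation. I start from the same place.

The reactant is `Oc1cc[nH]c1`, a five-membered ring with one nitrogen and a hydroxy group. The labelled step is `O[c:8]1[cH:4]c[nH:6][cH:3]1>>O[C@H:8]1[C-:4]=C[NH:6][CH+:3]1`. I read it atom by atom. H4 sits on C4. C8 is the neighbour of C4 and carries the hydroxy group. C4-H4 breaks. C8-H4 forms. H4, C4 and C8 make a ring of three atoms at the transition state. In the product `O[C@H:8]1[C-:4]=C[NH:6][CH+:3]1`, C8 has four single bonds as drawn. C4 bears a formal negative charge. C3 bears a formal positive charge and stands next to N6.

Now the forecast. The forecaster reasoned that the product would keep none of the cyclic stabilisation of the ring. It reasoned that charge separation would have to develop as well. The product was therefore expected to lie high above the reactant. The forecaster argued that a hydrogen bridging two neighbouring carbons should overlap poorly with both. It held that the nitrogen lone pair and the hydroxy group could ease the cationic end (mistakenly for the hydroxy group, which in the product sits on the saturated C8, out of conjugation with C3), but it thought that they could not make up for what the ring gives away. From all this it expected a very costly climb. The forecaster inferred that a transition state leading to such a product should look like that product. It expected the breaking bond to be stretched somewhat more than the forming bond. It pictured both partial bonds as clearly stretched.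

I move on to the calculation. I take the geometry before anything else. The calculation gives C8-H4 at 1.19 Å and C4-H4 at 1.57 Å at the transition state. For reference I note C4-H4 at 1.09 Å at the reactant end of the path. At the other side I note C8-H4 at 1.14 Å at the product end of the path.

How far have the bonds changed? A word on definitions: the bond orders are of Wiberg's kind, in the IAO basis and the charges are IAO charges, at B3LYP-D3(BJ)/def2-SVP. By that count, the two forming and breaking bonds have made 79% of their change in bond order on average at the transition state. On the two bonds relative to each other, at the transition state, C4-H4 and C8-H4 are about equally far along. The calculation also gives a synchronicity of 0.98 at the transition state. On the shape of the path, the path has a single stage. The saddle point has a single imaginary frequency of 626i cm-1.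

I look at the charges next. The calculation gives a charge of -0.27 e on C4 at the reactant end of the path and then a charge of -0.40 e on C4 at the transition state.

Now I need energies. The convention comes before them: unless something else is named, an energy here is an electronic energy at M06-2X/def2-TZVP on geometries from B3LYP-D3(BJ)/def2-SVP in the gas phase, and a barrier is counted from the minimum at the reactant end of the path. The calculation gives an 81.2 kcal/mol barrier in electronic energy above the minimum at the reactant end of the path at M06-2X/def2-TZVP//B3LYP-D3(BJ)/def2-SVP in the gas phase. For the whole step it gives a reaction energy of 79.3 kcal/mol in electronic energy between the minima at the two ends of the path at M06-2X/def2-TZVP//B3LYP-D3(BJ)/def2-SVP in the gas phase.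

I go through the guesses one by one. On the climb: the blind forecast of 68.0 kcal/mol for the barrier in electronic energy above the minimum at the reactant end of the path at M06-2X/def2-TZVP//B3LYP-D3(BJ)/def2-SVP in the gas phase came out 13.2 kcal/mol too low. On the place of the saddle point: the blind forecast that the transition state would be late holds: this is a late transition state. On the new bond to hydrogen: the blind forecast of 1.30 Å for C8-H4 at the transition state came out 0.11 Å too long, which counts as a hit. On the old bond to hydrogen: the forecast of 1.38 Å for C4-H4 came out 0.19 Å too short.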